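What happens when the substrate and the methanol meet in `c1c([nH:7][c:8](=[O:4])c2c1c(ccc2)N)-c1ccc(cc1)C(F)(F)F.C[OH:6]>>FC(F)(c1ccc(cc1)-c1cc2c(cccc2N)[c:8]([OH:4])[n:7]1)F.C[OH:6]`, and how much energy does it cost?

The forecaster's first thought on seeing these structures was that methanol should serve as a relay between N7 and O4. The forecaster was given the drawings, the changing bonds, the method and what was asked, and no number.

The step is a proton shift from a nitrogen to the oxygen of the carbonyl group beside it, with methanol carrying the proton.

In the drawn reactant H7 is bonded to N7, O4 is the carbonyl oxygen on C8, and H6 is bonded to the methanol oxygen O6. In the drawn product the former H6 is bonded to O4 and the former H7 is bonded to O6. The O4-H6 and H7-O6 bonds form, the N7-H7 and H6-O6 bonds break, and C8-O4 turns into a single bond.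

The forecaster pictured a single event inside one closed ring of atoms. It reasoned that the cost would come from partly breaking two strong bonds to hydrogen while the amide unit reorganised. It argued that in the gas phase no surroundings would stabilise any charge separation at the saddle point. That separation should stay limited because the two protons would move in opposite senses. It expected the reactant form to stay favoured over the product, so the step should be uphill. The forecaster thought the amino group and the trifluoromethylphenyl group too remote to do more than slightly tune the basicity of the carbonyl oxygen and the acidity of the nitrogen proton, and it expected those two effects to offset each other. The forecaster concluded with a single figure for the barrier.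

The lengths came from the same reasoning. The forecaster inferred a somewhat late transition state from an uphill step. It reasoned that the carbonyl oxygen was the better base and methanol the weaker acid. It expected H6 to lie mostly on O4, with a longer remaining contact to O6. H7 should sit nearer the middle between N7 and O6.

Now for the calculation. Behind both geometries and energies stands OrbMol v2, a neural network potential. The potential was trained to match ωB97M-V/def2-TZVPD. A small network taught on like steps at the potential's target DFT level adjusted the electronic energies and left the geometries unchanged. Gas-phase electronic energy is meant, measured from the complex of the two partners.

Take the two sides of the step to begin with: the computation gives a reaction energy that comes to 3.9 kcal/mol, between the minima at either end, where the products stay together as one complex. The transition state comes with an activation barrier of 16.1 kcal/mol. The blind guess of 15.0 kcal/mol for the barrier lay 1.1 kcal/mol too low. The start is one located arrangement of the partners, in one conformer, which need not be the lowest.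

Now the geometry, picture by picture. The bonds that break appear in the reactant with N7-H7 measuring 1.02 Å in the path's first minimum and H6-O6 measuring 0.98 Å at the reactant end of the path. The bonds that form appear in the product with an O4-H6 distance of 0.99 Å at the product end of the path and H7-O6 measuring 0.98 Å at the product end of the path. At the transition state the bonds that break show N7-H7 measuring 1.26 Å at the saddle point and H6-O6 measuring 1.22 Å at the transition state.

The Wiberg bond orders are those of GFN2-xTB. On that measure the bonds that break have an N7-H7 bond order of 0.45 at the saddle and an H6-O6 bond order of 0.41. The bonds that form carry an O4-H6 bond order of 0.43 and an H7-O6 bond order of 0.43. The carbonyl bond stands at a C8-O4 bond order of 1.34.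

Turn now to the proton between O4 and O6, where the computed structure shows O4-H6 measuring 1.21 Å at the transition state. The guess of 1.12 Å for O4-H6 ended up 0.09 Å too short.

The other proton, between N7 and O6, gives an H7-O6 length of 1.23 Å at the saddle point. The forecast of 1.25 Å for H7-O6 proved 0.02 Å too long. Zero-point energy is not part of the electronic energies, and a hydrogen moves in this step.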